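How high is the barrier when this sulfur-tipped chain closes a ring onto propene, and how far does that number differ from one setting to the next?

Read the labels in `COC(=O)Oc1cccc([C:4]#[N+:3][S-:7])c1.C[CH:2]=[CH2:5]>>COC(=O)Oc1cccc([C:4]2=[N:3][S:7][C@@H:2](C)[CH2:5]2)c1` and start with the neighbours of the reacting atoms. C4 carries an aryl ring, and that ring holds a methyl carbonate group meta to C4, with one ring carbon between the two points of attachment. N3 is bonded to C4 and S7, and S7 is the terminal atom of the chain, with nothing else on it. The drawing gives C4-N3 a triple bond, a formal positive charge on N3 and a formal negative charge on S7. On the other partner, C2 carries the methyl group and one hydrogen, while C5 is the methylene end of the double bond C5-C2.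

Now look at the two sides of the arrow. The product as drawn holds a five-membered ring with one nitrogen and one sulfur in it. Walk round it: C4, N3, S7, C2, C5, and back to C4. So the two ends of the chain, C4 and S7, each pick up one carbon of the double bond. C4 takes the methylene end, C5, and S7 takes C2, the carbon with the methyl group. The formal charges are gone in the product, and N3 has a double bond to C4 and a single bond to S7. The aryl ring and its methyl carbonate group come through unchanged as drawn. C2 carries four different groups in the product: methyl, hydrogen, S7 and C5. The drawing leaves open the height of the pass between the two sides, and this is one step with one saddle point.

Energies are electronic, at B3LYP-D3(BJ)/def2-SVP; the barrier is counted from the complex of the two partners; each number in a solvent rests on single points at the gas-phase geometries and is set against the gas phase; 0.5 kcal/mol or less counts as about the same. For this ring closure the calculation gives a barrier of 12.8 kcal/mol in the gas phase. Acetonitrile raises the barrier by 0.9 kcal/mol in the conductor-like model and raises it by 0.8 kcal/mol in SMD. Toluene raises the barrier by 0.4 kcal/mol in the conductor-like model and raises it by 0.3 kcal/mol in SMD: both count as about the same as in the gas phase. Between the two solvents in the conductor-like model the barrier differs by 0.5 kcal/mol, which counts as about the same. Charges are IAO charges. The labelled atoms are, as drawn, C4, N3 and S7 of the chain and C2 and C5 of the propene: C4-C5 and S7-C2 are the new bonds, C4-N3 goes from a triple to a double bond, and C5-C2 drops to a single bond. The labelled atoms bear about as much charge, whatever its sign, at the transition state as at the reactant end of the path. In every 100 steps computed alike whose labelled atoms bear about as much charge, signs aside, at the transition state, acetonitrile in the conductor-like model lowers the barrier in 46, raises it in 18 and leaves it about the same in 36: this step belongs to the 18 with the higher barrier; in SMD acetonitrile raises this step's barrier.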